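Which bonds have to be made and broken in `CN(C)C(=O)[C:5]([C:3](C)=[CH2:8])=[N+:4]=[N-:7]>>CN(C)C(=O)[C:5]1=[C:3](C)[CH2:8][N:7]=[N:4]1`? One bond forms: C8-N7, between the methylene end of the vinyl group and the terminal nitrogen of the diazo group. Compare the two drawings and you see the carbon skeleton change as well: C8-C3 drops to a single bond, and C3-C5 rises to a double bond, while C5-N4 drops to a single bond in the same step. The methyl group stays on C3, and the dimethylamide group stays on C5. Nothing leaves the molecule, and the product carries a five-membered ring with two neighbouring nitrogens.

The step drawn here, read from left to right, is a 1,5-electrocyclisation of a vinyldiazo compound to a 3H-pyrazole.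

What does it cost to pass the saddle point between these two structures? And when somebody quotes "the barrier", which number do they mean? One saddle point can carry several numbers, all of them correct. In which kind of energy is it counted, and from which zero? Let us fix a reference. The level is ωB97M-V/def2-TZVP//B3LYP-D3(BJ)/def2-SVP in the gas phase, the energies are given in electronic energy and a barrier is counted from the reactant at its lowest located minimum, unless something else is named. For this ring closure the calculation gives a barrier of 26.1 kcal/mol at ωB97M-V/def2-TZVP//B3LYP-D3(BJ)/def2-SVP in the gas phase, in electronic energy, above the reactant at its lowest located minimum.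

Now start from that bare electronic energy and go one term at a time. What about zero-point energy? With it, you arrive at a barrier of 25.0 kcal/mol at ωB97M-V/def2-TZVP//B3LYP-D3(BJ)/def2-SVP in the gas phase, in electronic energy with zero-point energy, above the reactant at its lowest located minimum. Seen as a shift, the barrier, counted from the reactant at its lowest located minimum, falls by 1.1 kcal/mol when electronic energy with zero-point energy takes the place of electronic energy at B3LYP-D3(BJ)/def2-SVP in the gas phase.

Next comes enthalpy. The enthalpy of activation is the heat taken up at constant pressure on the way from the reactant to the saddle point. In this kind of energy the step has a barrier of 24.5 kcal/mol at ωB97M-V/def2-TZVP//B3LYP-D3(BJ)/def2-SVP in the gas phase, in enthalpy, above the reactant at its lowest located minimum. Seen as a shift, the barrier, counted from the reactant at its lowest located minimum, falls by 1.6 kcal/mol when enthalpy takes the place of electronic energy at B3LYP-D3(BJ)/def2-SVP in the gas phase.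

And free energy? The harmonic treatment yields a barrier of 25.7 kcal/mol at ωB97M-V/def2-TZVP//B3LYP-D3(BJ)/def2-SVP in the gas phase, in free energy (harmonic, 1 atm), above the reactant at its lowest located minimum. You can ask for the shift here too: the barrier, counted from the reactant at its lowest located minimum, moves by 0.4 kcal/mol when free energy (harmonic, 1 atm) takes the place of electronic energy at B3LYP-D3(BJ)/def2-SVP in the gas phase: the two values count as about the same. Treat the low modes after Grimme, and the number becomes a barrier of 25.4 kcal/mol at ωB97M-V/def2-TZVP//B3LYP-D3(BJ)/def2-SVP in the gas phase, in free energy (low modes after Grimme, 1 atm), above the reactant at its lowest located minimum.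

What about the standard state? On the molar standard state, the harmonic treatment stands at a barrier of 25.7 kcal/mol at ωB97M-V/def2-TZVP//B3LYP-D3(BJ)/def2-SVP in the gas phase, in free energy (harmonic, 1 M), above the reactant at its lowest located minimum. The Grimme treatment stands at a barrier of 25.4 kcal/mol at ωB97M-V/def2-TZVP//B3LYP-D3(BJ)/def2-SVP in the gas phase, in free energy (low modes after Grimme, 1 M), above the reactant at its lowest located minimum.

From where is all this counted? One molecule goes in, and the reactant at its lowest located minimum has been the zero so far. The minimum at the reactant end of the path is a starting point of its own, and counted from there the step has a barrier of 26.1 kcal/mol at ωB97M-V/def2-TZVP//B3LYP-D3(BJ)/def2-SVP in the gas phase, in electronic energy, above the minimum at the reactant end of the path.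

Where does the ring closure lead? The step has a reaction energy of -8.8 kcal/mol at B3LYP-D3(BJ)/def2-SVP in the gas phase, in electronic energy, between the minima at the two ends of the path. The step has a reaction energy of -14.0 kcal/mol at ωB97M-V/def2-TZVP//B3LYP-D3(BJ)/def2-SVP in the gas phase, in electronic energy, between the minima at the two ends of the path.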